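Notes to self on `COC(=O)c1ccc([C@H:3]2[CH:1]=[CH:6][CH2:8][O:2][S@:5]2=O)cc1>>COC(=O)c1ccc(/[CH:3]=[CH:1]/[CH:6]=[CH2:8])cc1.O=[S:5]=[O:2]`. Bonds broken as drawn: C3-S5 and C8-O2, two in all. Bonds made: the drawing links no atoms that were apart, so everything to make lies along the existing skeleton. C3-C1 rises to a double bond, C6-C8 rises to a double bond, O2-S5 rises to a double bond, and C1-C6 drops to a single bond.

Walk the ring of the reactant to check this: C3, C1, C6, C8, O2, S5, then back to C3, six members. C3 carries the benzene ring with the methyl ester para to it. S5 carries one oxygen outside the ring, and that oxygen stays on sulfur. The four carbons C3, C1, C6 and C8 leave as the diene `[CH2:8]=[CH:6]/[CH:1]=[CH:3]/c1ccc(C(=O)OC)cc1`, drawn trans at the C3-C1 double bond. S5 and O2 leave with the outer oxygen as `O=S=O`.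

As drawn, from left to right, this step is a retro-hetero-Diels-Alder loss of sulfur dioxide from a sultine to a diene.

The saddle point and the minima on both sides were optimised at B3LYP-D3(BJ)/def2-SVP, and every other level here is a single point on those geometries. At the saddle point the reacting atoms form a ring of six atoms, endo.

Open questions for these notes: how high is the barrier at each level? How far apart do the levels put it? What does the reaction energy come to at each?

For the energies, what follows is electronic energy at B3LYP-D3(BJ)/def2-SVP in the gas phase wherever nothing else is named, with each barrier counted from the reactant at its lowest located minimum. Start with the level of the geometries. The calculation gives a barrier in electronic energy above the reactant at its lowest located minimum at B3LYP-D3(BJ)/def2-SVP in the gas phase that comes to 18.2 kcal/mol. The whole step carries a reaction energy of 11.4 kcal/mol in electronic energy between the separate, relaxed molecules of the two sides at B3LYP-D3(BJ)/def2-SVP in the gas phase.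

The next single point on my list yields a barrier in electronic energy above the reactant at its lowest located minimum at PBE0-D3(BJ)/def2-TZVP//B3LYP-D3(BJ)/def2-SVP in the gas phase that comes to 19.7 kcal/mol. In electronic energy in the gas phase, the change from B3LYP-D3(BJ)/def2-SVP to PBE0-D3(BJ)/def2-TZVP//B3LYP-D3(BJ)/def2-SVP raises the barrier, counted from the reactant at its lowest located minimum, by 1.5 kcal/mol. For the whole step, this single point has a reaction energy of 8.4 kcal/mol in electronic energy between the separate, relaxed molecules of the two sides at PBE0-D3(BJ)/def2-TZVP//B3LYP-D3(BJ)/def2-SVP in the gas phase.

The last single point on those geometries has a barrier in electronic energy above the reactant at its lowest located minimum at ωB97X-D/6-311+G(d,p)//B3LYP-D3(BJ)/def2-SVP in the gas phase that comes to 23.9 kcal/mol. In electronic energy in the gas phase, the change from B3LYP-D3(BJ)/def2-SVP to ωB97X-D/6-311+G(d,p)//B3LYP-D3(BJ)/def2-SVP raises the barrier, counted from the reactant at its lowest located minimum, by 5.7 kcal/mol. The two sides of the step are then separated by a reaction energy of 9.7 kcal/mol in electronic energy between the separate, relaxed molecules of the two sides at ωB97X-D/6-311+G(d,p)//B3LYP-D3(BJ)/def2-SVP in the gas phase.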